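Notes to self, structures first: `C/[CH:1]=[CH:6]/[CH:2]=[CH:7]\[CH:11]=[CH:4]/[CH2:5]c1ccccc1>>C[CH2:1]\[CH:6]=[CH:2]/[CH:7]=[CH:11]\[CH:4]=[CH:5]/c1ccccc1`. On the left, C5 is a methylene carbon that carries the phenyl ring and H5. At the other end of the chain, C1 carries the methyl group. Counting from C5 along C4, C11, C7, C2 and C6 to C1 gives seven carbons, with the double bonds drawn at C11-C4, C2-C7 and C1-C6. The phenyl ring stays on C5 and the methyl group stays on C1 on both sides.

Reading across the arrow, H5-C5 breaks and H5-C1 forms. C5-C4, C11-C7 and C2-C6 each rises to a double bond, and C4-C11, C7-C2 and C6-C1 each drops to a single bond.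

The step drawn here, read from left to right, is a [1,7]-sigmatropic hydrogen shift.

The saddle point and the minima on both sides were optimised at B3LYP-D3(BJ)/def2-SVP in the gas phase. The other three levels are single points on those structures. Open questions: how high is the barrier at the geometry's own level, what does each single point give, and how far does each sit from that first number?

For the energies, energies are given in electronic energy at B3LYP-D3(BJ)/def2-SVP in the gas phase, unless something else is named, and a barrier is counted from the reactant at its lowest located minimum.

The geometry's own level comes out with a barrier of 21.3 kcal/mol in electronic energy above the reactant at its lowest located minimum at B3LYP-D3(BJ)/def2-SVP in the gas phase. The first single point has a barrier of 29.8 kcal/mol in electronic energy above the reactant at its lowest located minimum at B3LYP/6-31G(d)//B3LYP-D3(BJ)/def2-SVP in the gas phase. The second returns a barrier of 25.5 kcal/mol in electronic energy above the reactant at its lowest located minimum at M06-2X/6-311+G(d,p)//B3LYP-D3(BJ)/def2-SVP in the gas phase. The third brings a barrier of 26.2 kcal/mol in electronic energy above the reactant at its lowest located minimum at ωB97X-D/def2-TZVP//B3LYP-D3(BJ)/def2-SVP in the gas phase.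

Now the two ends of the step: H5 on C5 against the former H5 on C1. On the optimised structures the calculation finds a reaction energy of -0.9 kcal/mol in electronic energy between the separate, relaxed molecules of the two sides at B3LYP-D3(BJ)/def2-SVP in the gas phase. With the first single point the step has a reaction energy of -1.2 kcal/mol in electronic energy between the separate, relaxed molecules of the two sides at B3LYP/6-31G(d)//B3LYP-D3(BJ)/def2-SVP in the gas phase. The second yields a reaction energy of 0.2 kcal/mol in electronic energy between the separate, relaxed molecules of the two sides at M06-2X/6-311+G(d,p)//B3LYP-D3(BJ)/def2-SVP in the gas phase. The third leaves a reaction energy of 0.4 kcal/mol in electronic energy between the separate, relaxed molecules of the two sides at ωB97X-D/def2-TZVP//B3LYP-D3(BJ)/def2-SVP in the gas phase.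

Back to the barrier, taking the single points in the same order. For the first, set against B3LYP-D3(BJ)/def2-SVP, B3LYP/6-31G(d)//B3LYP-D3(BJ)/def2-SVP raises the barrier, counted from the reactant at its lowest located minimum, by 8.5 kcal/mol, both in electronic energy in the gas phase. For the second, set against B3LYP-D3(BJ)/def2-SVP, M06-2X/6-311+G(d,p)//B3LYP-D3(BJ)/def2-SVP raises the barrier, counted from the reactant at its lowest located minimum, by 4.2 kcal/mol, both in electronic energy in the gas phase. For the third, set against B3LYP-D3(BJ)/def2-SVP, ωB97X-D/def2-TZVP//B3LYP-D3(BJ)/def2-SVP raises the barrier, counted from the reactant at its lowest located minimum, by 4.9 kcal/mol, both in electronic energy in the gas phase.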